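Drawn as `C[N:4]=[N+:9]=[N-:8].Fc1c(F)c(F)c([C:1]#[CH:5])c(F)c1F>>C[n:4]1[n:9][n:8][c:1](-c2c(F)c(F)c(F)c(F)c2F)[cH:5]1`, the step has to make two new bonds, N4-C5 and N8-C1.

The step drawn here, read from left to right, is a 1,3-dipolar cycloaddition of an azide to an alkyne.

What are the two molecules on the left? One is methyl azide, `C[N:4]=[N+:9]=[N-:8]`, an open chain of three nitrogens: N4 carries the methyl group, N9 the formal plus charge, and the terminal atom N8 the formal minus charge. The other is pentafluorophenylacetylene, `[CH:5]#[C:1]c1c(F)c(F)c(F)c(F)c1F`. Its triple bond joins C1 and C5; C5 is a terminal carbon carrying hydrogen, and C1 is attached to a benzene ring whose other five positions all carry fluorine.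

What stands on the right? One molecule, the triazole `C[n:4]1[cH:5][c:1](-c2c(F)c(F)c(F)c(F)c2F)[n:8][n:9]1`. Its ring has five atoms, in the order N4, N9, N8, C1, C5, and none of them carries a formal charge.

Which atom takes which partner? N4-C5 joins the nitrogen bearing the methyl group to the carbon bearing hydrogen. N8-C1 joins the terminal nitrogen to the carbon bearing the pentafluorophenyl group. The methyl group on N4 and the pentafluorophenyl group on C1 have C5 between them in the ring.

And what is gone? No atom loses a bonded partner, and no bond breaks outright. What disappears from the drawing is multiple bonding: the triple bond between C1 and C5 is lost, and the azide's chain of double bonds through N9 has given way to ring bonds.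

By reaction energy is meant the difference between the separate, relaxed molecules of the two sides; both levels are run on one set of geometries, from B3LYP-D3(BJ)/def2-SVP; the comparison is of electronic energies in the gas phase. At B3LYP/def2-SVP this step's reaction energy is -70.0 kcal/mol; at B3LYP-D3(BJ)/def2-SVP it is -75.5 kcal/mol; that is a shift of -5.5 kcal/mol. Among the 427 steps counted for this class, the same change of level shifts the reaction energy by -6.7 kcal/mol in the median, by -8.2 kcal/mol to -5.3 kcal/mol in eight of ten; among those counted, this step lies inside that span. On a further step of the class, take 6.7 kcal/mol off the value at B3LYP/def2-SVP, and the result estimates its reaction energy at B3LYP-D3(BJ)/def2-SVP, give or take 1.5 kcal/mol (how far the span above reaches from its median); it is the shift's spread that the margin measures: how near either level comes to the true value is another matter. Worked on this step, -70.0 kcal/mol less 6.7 kcal/mol makes -76.7 kcal/mol; the value computed at B3LYP-D3(BJ)/def2-SVP is -75.5 kcal/mol; 1.2 kcal/mol apart, inside the margin.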